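In `[CH2:8]=[CH:2]/[CH:6]=[CH:5]/CCCC[C:1](=[CH2:7])[N+](=O)[O-]`, C1 bears the nitro group and is double-bonded to the methylene end C7, and a chain of four methylene groups ties C1 to C5. C5 belongs to the conjugated diene of C5, C6, C2 and C8, whose other end is the methylene carbon C8. The step is an intramolecular Diels-Alder cycloaddition with a trans transition state. C8-C7 forms, C5-C1 forms, C2-C6 rises to a double bond, C8-C2 drops to a single bond, C6-C5 drops to a single bond and C7-C1 drops to a single bond. The product `O=[N+]([O-])[C@]12CCC=C[C@@H]1CCCC2` is drawn with two fused six-membered rings, and the nitro group sits on a ring-fusion carbon.

From the structures, the nitro group should lower the barrier relative to an unactivated intramolecular case. The new quaternary carbon and the lost flexibility of the tether should raise it somewhat. The forecaster reasoned that the tether would reach the diene at small cost. For the reaction energy, the exchange of two pi bonds for two sigma bonds should release a great deal of energy. Counting from the extended lowest reactant conformation should reduce that gain slightly, and the quaternary nitro carbon should reduce it further. The forecaster concluded that the reaction energy would be a bit less negative than in an idealized intermolecular case.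

Unless something else is named, an energy here is an electronic energy at ωB97M-V/def2-TZVP on geometries from B3LYP-D3(BJ)/def2-SVP in the gas phase, and a barrier is counted from the reactant at its lowest located minimum. The calculation assigns this step a 21.2 kcal/mol barrier in electronic energy above the reactant at its lowest located minimum at ωB97M-V/def2-TZVP//B3LYP-D3(BJ)/def2-SVP in the gas phase. The blind forecast of 23.0 kcal/mol for the barrier in electronic energy above the reactant at its lowest located minimum at ωB97M-V/def2-TZVP//B3LYP-D3(BJ)/def2-SVP in the gas phase was 1.8 kcal/mol too high, which counts as a hit. The overall change from reactant to product comes to a -44.0 kcal/mol reaction energy in electronic energy between the separate, relaxed molecules of the two sides at ωB97M-V/def2-TZVP//B3LYP-D3(BJ)/def2-SVP in the gas phase. The blind forecast of -37.0 kcal/mol for the reaction energy in electronic energy between the separate, relaxed molecules of the two sides at ωB97M-V/def2-TZVP//B3LYP-D3(BJ)/def2-SVP in the gas phase was 7.0 kcal/mol too high.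

The next question is how the barrier depends on the method applied to one fixed set of structures. With the saddle point and the minima on both sides kept as optimised at B3LYP-D3(BJ)/def2-SVP, the barrier in electronic energy above the reactant at its lowest located minimum in the gas phase comes to 14.3 kcal/mol at B3LYP-D3(BJ)/def2-SVP, 18.6 kcal/mol at M06-2X/6-311+G(d,p), 13.0 kcal/mol at PBE0-D3(BJ)/def2-SVP and 21.2 kcal/mol at ωB97M-V/def2-TZVP. In electronic energy in the gas phase, the change from B3LYP-D3(BJ)/def2-SVP to M06-2X/6-311+G(d,p)//B3LYP-D3(BJ)/def2-SVP raises the barrier, counted from the reactant at its lowest located minimum, by 4.2 kcal/mol. In the other direction, in electronic energy in the gas phase, the change from B3LYP-D3(BJ)/def2-SVP to PBE0-D3(BJ)/def2-SVP//B3LYP-D3(BJ)/def2-SVP lowers the barrier, counted from the reactant at its lowest located minimum, by 1.3 kcal/mol.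

Solvent comes last. For acetonitrile, going from the gas phase to a conductor-like polarizable continuum model of acetonitrile at B3LYP-D3(BJ)/def2-SVP, in electronic energy, moves the barrier, counted from the reactant at its lowest located minimum, by 0.5 kcal/mol, which counts as about the same. The second acetonitrile model gives a companion figure: going from the gas phase to the SMD (solvation model based on density) continuum model of acetonitrile at B3LYP-D3(BJ)/def2-SVP, in electronic energy, moves the barrier, counted from the reactant at its lowest located minimum, by 0.8 kcal/mol, which counts as about the same. With toluene as the medium, going from the gas phase to a conductor-like polarizable continuum model of toluene at B3LYP-D3(BJ)/def2-SVP, in electronic energy, moves the barrier, counted from the reactant at its lowest located minimum, by 0.2 kcal/mol, which counts as about the same. Going from the gas phase to the SMD (solvation model based on density) continuum model of toluene at B3LYP-D3(BJ)/def2-SVP, in electronic energy, moves the barrier, counted from the reactant at its lowest located minimum, by 0.3 kcal/mol, which counts as about the same.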